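A benzene ring with a hydroxy group and a chlorine is joined by a single bond to an imidazole ring in `[c:10]1([n:4](cn[cH:8]1)[CH2:1]CNc1c2ccccc2ccc1)-[c:7]1[cH:2]cc(O)c[c:3]1[Cl:6]`, case A, and a naphthalene hangs off the imidazole through a chain ending in an amino nitrogen. Over in `[cH:18]1[c:19]([c:11](ccc1)[Cl:12])-[c:16]1[c:20]([CH2:15]c2c3ccccc3ccc2O)c([nH]c(=S)[nH:17]1)=O`, case B, a chlorinated benzene ring is joined by a single bond to a pyrimidine ring carrying a carbonyl and a thiocarbonyl, and a naphthol hangs off that pyrimidine. Each shows a biaryl-type turn through the plane. At the axis the two drawings look alike: a chlorinated benzene ring at one end, a ring with nitrogens at the other, and two flanking atoms at each end. What differs there is the partner ring, an imidazole in case A and a pyrimidine in case B. A neural network potential named OrbMol v2 supplied both geometries and energies.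

Walk the drawing of case A first, atom by atom. Around C10-C7 of case A, C8 bears a hydrogen, N4 bears a methylene carbon, C2 bears a hydrogen and C3 bears a chlorine. Now picture the turn on paper, ring against ring. Going through the plane brings N4 of case A past C2 and C8 past C3. The twist of one ring against the other of case A goes from about 60° in the first minimum to 15° at the saddle and to about 50° in the second minimum. At the transition state the torsion angle N4-C10-C7-C3 of case A comes to -164°. Two contacts go in my notes here. Where N4 of case A passes C2, the nearest approach is H1···H2 at 1.80 Å, and where C8 of case A passes C3, the nearest approach is H8···Cl6 at 2.46 Å. The frame around the axis gets its own line. The angle N4-C10-C7 of case A goes from 125° in the first minimum to 126° in the transition state and to 124° in the second minimum. In the first minimum C10-C7 of case A is 1.47 Å, at the saddle point 1.48 Å, in the second minimum 1.47 Å.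

Same walk for case B. Around C19-C16 of case B, C18 bears a hydrogen, C11 bears a chlorine, N17 bears a hydrogen and C20 bears a methylene carbon. Going through the plane brings C11 of case B past N17 and C18 past C20. The twist about C19-C16 of case B reads 3° in the transition structure, against about 70° in the first minimum and about 75° in the second minimum. The torsion C11-C19-C16-C20 of case B is -178° in the transition structure. The same bookkeeping for the contacts. Where C11 of case B passes N17, the nearest approach is Cl12···H17 at 2.04 Å, and where C18 of case B passes C20, H18···H15 closes to 1.85 Å at the saddle point. The frame comes next. The angle C19-C16-C20 of case B reads 128° in the transition structure, against 124° in the first minimum and 125° in the second minimum. At the transition state C19-C16 of case B comes to 1.51 Å; it is 1.49 Å in the first minimum and 1.49 Å in the second minimum.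

Step back and look at the whole drawings again: a naphthalene on a chain in one, a naphthol on a pyrimidine in the other. The molecules differ in more than the groups beside the axis. A line on method belongs here too. The potential aims to copy ωB97M-V/def2-TZVPD. Now the energy ledger. Barriers count from the starting minimum, as gas-phase electronic energy. The turn passes a saddle point 12.4 kcal/mol above the start for case A and takes a climb of 17.7 kcal/mol to the saddle point for case B. A single starting conformer stands behind each barrier. Counted from the start, the final form of case A is 2.9 kcal/mol higher. The books also list 9.5 kcal/mol for the reverse step of case A. End minus start of case B is 0.1 kcal/mol, too little to call one the lower. Each molecule has a single computed transition state here, and more may exist. Which ring pair turns over the smaller hill? Case A passes over a barrier 5.3 kcal/mol lower than that of case B.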